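Which bonds have to be made and broken in the step `C/[N:2]=[C:6](O)/[C:3](C)=[CH:4]/N>>C[N:2]1[C:6](O)=[C:3](C)[C@H:4]1N`? What is called its class here: steps of two public data sets, computed anew, whose bonds form, break and change in order between the same elements and in the same pattern as this one's.

One bond is made: C4-N2 forms, between two atoms that share no bond in the reactant. No bond is lost outright. Three further bonds stay in place and change order: C3-C4 drops to a single bond, C6-N2 drops to a single bond, and C6-C3 rises to a double bond.

What does the reactant look like around these bonds? It is an open chain of four atoms in a row, N2, C6, C3 and C4, with a nitrogen at one end and a carbon at the other. Double bonds join N2 to C6 and C3 to C4, and a single bond joins C6 to C3. Nothing in the molecule is charged, and it has no ring.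

What sits on these four atoms? N2 bears a methyl group. C6 bears a hydroxyl group, C3 a second methyl group, and C4 a hydrogen and an amino group. Every bond that changes lies within the chain, and the bonds to these groups stay as they are.

What shape do the reacting atoms take on the way? At the saddle point they form a ring of four atoms.

What is new in the product? It has a four-membered ring, closed by C4-N2, with its one double bond at C6-C3. N2 now bears three single bonds, to its methyl group, to C6 and to C4. C4 is now a stereocentre.

Geometries from B3LYP-D3(BJ)/def2-SVP; on them electronic energies in the gas phase, barriers from the minimum at the reactant end of the path. -1.6 kcal/mol: by so much this step's barrier moves from M06-2X/def2-TZVP, 38.4 kcal/mol, to ωB97M-V/def2-TZVP, 36.8 kcal/mol. Of its class 261 steps are computed alike: for them that move has a median of -1.6 kcal/mol, and eight of ten lie between -2.2 kcal/mol and -1.2 kcal/mol: this step lies inside that span. Add the class's median to a barrier at M06-2X/def2-TZVP: in eight of ten or more of these steps the sum lay within 0.6 kcal/mol of the barrier at ωB97M-V/def2-TZVP; on a next step of the class allow for as much. For this step too the sum came within the allowance: 36.8 kcal/mol, 0.0 kcal/mol from its barrier at ωB97M-V/def2-TZVP; with nothing added the two barriers lie 1.6 kcal/mol apart; this step is one of the 261 steps counted.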